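How high is the barrier of the step `CCC[C@:6]12C(C)=[CH:1][C@H:7]([N:4]=[N:2]1)[N:10]=[N:8]2>>CCC[c:6]1c(C)[cH:1][cH:7][n:4][n:2]1.[N:10]#[N:8]`, and from what zero and at what level is it counted?

Start with the groups on the reacting atoms. C6 carries the propyl group and C7 carries a hydrogen. The ring carbon bonded to C6 carries the methyl group and is double-bonded to C1, and C1 is bonded to C7. Three bridges link C6 and C7: this carbon pair, the nitrogen pair N2 and N4, and the nitrogen pair N8 and N10. Both nitrogen pairs are drawn with a double bond. The two bonds that break, C6-N8 and N10-C7, both join the pair N8 and N10 to the bridgeheads, and that pair leaves as dinitrogen.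

The step drawn here, read from left to right, is a retro-Diels-Alder loss of dinitrogen from the bicyclic adduct of an azine and an alkyne.

From the structures one would expect an easy loss of the nitrogen pair. The forecaster reasoned that the leaving pair was already an azo unit and needed only a further shortening to reach the triple bond of dinitrogen. It thought that opening the bicyclic framework would help as well. It argued that the ring left behind would already have its carbon-carbon double bond and its azo unit, so incipient aromatic delocalisation should ease the saddle point. The forecaster concluded that a real barrier should remain all the same. The reaction energy should be negative for the same three reasons.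

A number needs a convention: energies are given in electronic energy at ωB97M-V/def2-TZVP//B3LYP-D3(BJ)/def2-SVP in the gas phase and a barrier is counted from the reactant at its lowest located minimum, unless something else is named. The calculation gives a 1.9 kcal/mol barrier above the reactant at its lowest located minimum, in electronic energy at ωB97M-V/def2-TZVP//B3LYP-D3(BJ)/def2-SVP in the gas phase. The blind forecast of 12.0 kcal/mol for the barrier in electronic energy above the reactant at its lowest located minimum at ωB97M-V/def2-TZVP//B3LYP-D3(BJ)/def2-SVP in the gas phase lies 10.1 kcal/mol over the calculated value.

A second starting point is the minimum at the reactant end of the path. From this minimum the climb comes out as a 1.9 kcal/mol barrier above the minimum at the reactant end of the path, in electronic energy at ωB97M-V/def2-TZVP//B3LYP-D3(BJ)/def2-SVP in the gas phase.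

The level of theory comes next. On the geometries optimised at B3LYP-D3(BJ)/def2-SVP, the saddle point's and those of the minima on both sides, the barrier in electronic energy above the reactant at its lowest located minimum in the gas phase comes to 1.1 kcal/mol at B3LYP-D3(BJ)/def2-SVP, 0.6 kcal/mol at B3LYP-D3(BJ)/def2-TZVP, 1.6 kcal/mol at M06-2X/6-311+G(d,p), 2.2 kcal/mol at ωB97X-D/6-311+G(d,p) and 1.9 kcal/mol at ωB97M-V/def2-TZVP. Each value can then be compared with the one from the level of the geometry itself. Set against B3LYP-D3(BJ)/def2-SVP, B3LYP-D3(BJ)/def2-TZVP//B3LYP-D3(BJ)/def2-SVP moves the barrier, counted from the reactant at its lowest located minimum, by 0.5 kcal/mol: the two values count as about the same; both barriers are in electronic energy in the gas phase. Likewise, set against B3LYP-D3(BJ)/def2-SVP, M06-2X/6-311+G(d,p)//B3LYP-D3(BJ)/def2-SVP moves the barrier, counted from the reactant at its lowest located minimum, by 0.5 kcal/mol: the two values count as about the same; both barriers are in electronic energy in the gas phase. In the remaining comparison, set against B3LYP-D3(BJ)/def2-SVP, ωB97X-D/6-311+G(d,p)//B3LYP-D3(BJ)/def2-SVP raises the barrier, counted from the reactant at its lowest located minimum, by 1.1 kcal/mol; both barriers are in electronic energy in the gas phase.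

Where does the step lead? The path ends at a -63.4 kcal/mol reaction energy between the minima at the two ends of the path, in electronic energy at ωB97M-V/def2-TZVP//B3LYP-D3(BJ)/def2-SVP in the gas phase. The geometry's own level has a -62.1 kcal/mol reaction energy between the minima at the two ends of the path, in electronic energy at B3LYP-D3(BJ)/def2-SVP in the gas phase. The separated molecules have a -61.1 kcal/mol reaction energy between the separate, relaxed molecules of the two sides, in electronic energy at ωB97M-V/def2-TZVP//B3LYP-D3(BJ)/def2-SVP in the gas phase. The blind forecast of -60.0 kcal/mol for the reaction energy in electronic energy between the separate, relaxed molecules of the two sides at ωB97M-V/def2-TZVP//B3LYP-D3(BJ)/def2-SVP in the gas phase lies 1.1 kcal/mol over the calculated value and counts as a hit.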